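Start with what is drawn. The diene `[CH2:2]=[CH:7][C:8](=[CH2:6])[Si](C)(C)C` carries a trimethylsilyl group on C8, an inner carbon, and its two ends, C2 and C6, are plain methylene groups. The partner `[CH2:1]=[CH:5][N+](=O)[O-]` has a nitro group on C5 and a methylene end at C1. Two bonds form, C2-C5 and C6-C1, and the product `C[Si](C)(C)[C:8]1=[CH:7][CH2:2][C@@H:5]([N+](=O)[O-])[CH2:1][CH2:6]1` is a six-membered ring. In it C7-C8 rises to a double bond, while C2-C7, C8-C6 and C5-C1 each drop to a single bond. At the saddle point the reacting atoms make a ring of six, and the approach is exo.

The forecaster reasoned that the nitro group makes the alkene electron poor and that the silyl group pushes the diene's top filled orbital up. It reasoned that the orbital gap would therefore be narrowed, so the climb should be easier than for the bare parent pair. The forecaster expected a strong release of energy, since two pi bonds would be traded for two sigma bonds in a relaxed ring. It thought that the lost conjugation of the nitro group with its alkene would take a little of that back.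

Now an energy is needed, and with it a convention: barriers are counted from the separated molecules; unless something else is named they are given in electronic energy, in the gas phase, at ωB97M-V/def2-TZVP//B3LYP-D3(BJ)/def2-SVP. For this saddle point the calculation finds a barrier in electronic energy above the separated molecules at ωB97M-V/def2-TZVP//B3LYP-D3(BJ)/def2-SVP in the gas phase that comes to 14.3 kcal/mol. The blind forecast of 17.5 kcal/mol for the barrier in electronic energy above the separated molecules at ωB97M-V/def2-TZVP//B3LYP-D3(BJ)/def2-SVP in the gas phase came out 3.2 kcal/mol too high. Across the whole step comes a reaction energy in electronic energy between the separate, relaxed molecules of the two sides at ωB97M-V/def2-TZVP//B3LYP-D3(BJ)/def2-SVP in the gas phase that comes to -53.0 kcal/mol. On that second quantity, the blind forecast of -40.0 kcal/mol for the reaction energy in electronic energy between the separate, relaxed molecules of the two sides at ωB97M-V/def2-TZVP//B3LYP-D3(BJ)/def2-SVP in the gas phase came out 13.0 kcal/mol too high.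

The same saddle point can be quoted in other kinds of energy. With the vibrational ground level counted in, going from electronic energy to electronic energy with zero-point energy at B3LYP-D3(BJ)/def2-SVP in the gas phase raises the barrier, counted from the separated molecules, by 1.8 kcal/mol. The enthalpy of activation is the gap in heat content between the saddle point and the starting molecules, thermal terms included. Here it appears as a barrier in enthalpy above the separated molecules at ωB97M-V/def2-TZVP//B3LYP-D3(BJ)/def2-SVP in the gas phase that comes to 15.3 kcal/mol. The free energy is next, with a barrier in free energy (harmonic, 1 atm) above the separated molecules at ωB97M-V/def2-TZVP//B3LYP-D3(BJ)/def2-SVP in the gas phase that comes to 28.7 kcal/mol. Handling the soft vibrations differently leads to a barrier in free energy (low modes after Grimme, 1 atm) above the separated molecules at ωB97M-V/def2-TZVP//B3LYP-D3(BJ)/def2-SVP in the gas phase that comes to 29.8 kcal/mol. With the other standard state the same treatment has a barrier in free energy (low modes after Grimme, 1 M) above the separated molecules at ωB97M-V/def2-TZVP//B3LYP-D3(BJ)/def2-SVP in the gas phase that comes to 27.9 kcal/mol.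

Then the method, on unchanged geometries: the barrier in electronic energy above the separated molecules in the gas phase, always with the saddle point and the minima on both sides as optimised at B3LYP-D3(BJ)/def2-SVP, comes to 6.9 kcal/mol at B3LYP-D3(BJ)/def2-SVP, 13.0 kcal/mol at M06-2X/def2-TZVP, 7.6 kcal/mol at PBE0-D3(BJ)/def2-TZVP and 14.3 kcal/mol at ωB97M-V/def2-TZVP. Against the geometry's own method, in electronic energy in the gas phase, the change from B3LYP-D3(BJ)/def2-SVP to M06-2X/def2-TZVP//B3LYP-D3(BJ)/def2-SVP raises the barrier, counted from the separated molecules, by 6.1 kcal/mol. Likewise, in electronic energy in the gas phase, the change from B3LYP-D3(BJ)/def2-SVP to PBE0-D3(BJ)/def2-TZVP//B3LYP-D3(BJ)/def2-SVP moves the barrier, counted from the separated molecules, by 0.7 kcal/mol, which counts as about the same.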